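How high is the pass between the two structures of this step, `Cl[C:3][CH2:9]c1cccnc1>>Cl/[CH:3]=[CH:9]/c1cccnc1`?

The step drawn here, read from left to right, is a 1,2-shift of hydrogen in a singlet carbene.

Start with the drawing. On the left, C3 carries the chlorine and is joined to C9, and it holds no hydrogen at all. C9 carries two hydrogens, one of them H9, and the pyridine ring. On the right, the former H9 stands on C3, C9 keeps its other hydrogen and the ring, and the chlorine is still on C3. H9-C3 forms and H9-C9 breaks. C9-C3, drawn single on the left, rises to a double bond on the right. H9 has to cross between two neighbouring carbons.

How long are the two bonds to H9 at the top of that crossing? The calculation begins with H9-C9 measuring 1.12 Å at the reactant end of the path. The saddle point shows H9-C3 at 1.34 Å and H9-C9 at 1.29 Å at the transition state. The finished bond comes out as H9-C3 measuring 1.09 Å at the product end of the path.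

A length is one measure of a bond, and bond order is another: by bond order is meant the Wiberg bond order in the IAO basis, by charge the IAO charge, at B3LYP-D3(BJ)/def2-SVP. How far has each bond come? The saddle point carries an H9-C3 bond order of 0.42 at the transition state and an H9-C9 bond order of 0.48. H9-C3 has covered 41% of the way to its product bond order, and H9-C9 has covered 44% of the way to its product bond order. The two forming and breaking bonds have made 43% of their change in bond order on average. The crossing has a synchronicity of 0.96 at the transition state. The link between the two carbons shows a C9-C3 bond order of 1.41 at the transition state.

Which atoms take up charge and which give it up as H9 crosses? Against a charge of 0.19 e on H9 at the reactant end of the path, the saddle point has a charge of 0.25 e on H9 at the transition state. Against a charge of -0.26 e on C9 at the reactant end of the path, it has a charge of -0.13 e on C9 at the transition state. Against a charge of -0.15 e on C3 at the reactant end of the path, it has a charge of -0.29 e on C3 at the transition state.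

Where does this point lie between the two ends? The transition state is central, and the path runs in one stage.

How high, then, is the pass? Energies are given in electronic energy at ωB97M-V/def2-TZVP//B3LYP-D3(BJ)/def2-SVP in the gas phase, unless something else is named, and a barrier is counted from the minimum at the reactant end of the path. The climb comes out as a barrier of 8.5 kcal/mol in electronic energy above the minimum at the reactant end of the path at ωB97M-V/def2-TZVP//B3LYP-D3(BJ)/def2-SVP in the gas phase.

And where does the step end? The calculation places it at a -59.7 kcal/mol reaction energy in electronic energy between the minima at the two ends of the path at ωB97M-V/def2-TZVP//B3LYP-D3(BJ)/def2-SVP in the gas phase.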